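`C[C:4](=[O:8])/[CH:5]=[C:7](/c1ccccc1Cl)[CH3:3]`

A methyl group and the carbonyl oxygen O8 sit on C4, a single hydrogen sits on C5, and an ortho-chlorophenyl group and the methyl carbon C3 sit on C7 in `C[C:4](=[O:8])/[CH:5]=[C:7](/c1ccccc1Cl)[CH3:3]>>C/[C:4]([OH:8])=[CH:5]/[C:7](c1ccccc1Cl)=[CH2:3]`. The step drawn here, read from left to right, is a [1,5] sigmatropic shift of hydrogen from a methyl group, cis to the carbonyl group, to the oxygen of an enone or enal, giving a dienol. The reactant `C[C:4](=[O:8])/[CH:5]=[C:7](\[CH3:3])c1ccccc1Cl` is an enone whose reacting atoms form the chain C3, C7, C5, C4, O8. In this chain, C4-O8 and C7-C5 are drawn as double bonds, while C5-C4 and C3-C7 are drawn as single bonds. C3 and O8 are the two ends of the chain, and H3 is one of the three hydrogens on C3. The H3-C3 bond breaks and the H3-O8 bond forms. C3-C7 rises to a double bond, and C7-C5 drops to a single bond. C5-C4 rises to a double bond, and C4-O8 drops to a single bond. The product `[CH2:3]=[C:7](/[CH:5]=[C:4](/C)[OH:8])c1ccccc1Cl` is a dienol in which C3 now bears two hydrogens as a methylene end and O8 bears the former H3 as a hydroxyl group on C4. Across the new double bond C5-C4, this hydroxyl group is drawn cis to C7. In the steps of this class one molecule passes through the saddle point; either barrier is a height above the reactant at its lowest located minimum; energies, harmonic frequencies and geometries are from B3LYP-D3(BJ)/def2-SVP, the gas ideal, 1 atm, 298.15 K. A free energy of activation holds more than the electronic barrier: the changes in zero-point energy and thermal enthalpy, and the entropy change times minus the temperature. For this step the calculation gives 26.4 kcal/mol in electronic energy and 25.3 kcal/mol in free energy: its correction is -1.1 kcal/mol. The median of the corrections over 225 counted steps of this class is -1.6 kcal/mol; between -2.0 kcal/mol and -1.2 kcal/mol lie four of five; the step told here lies over that range. On a further step of the class take 1.6 kcal/mol off the electronic barrier and keep a margin of 0.4 kcal/mol: that held in at least four of five counted steps. Tried on this step: 26.4 kcal/mol with 1.6 kcal/mol taken off comes to 24.8 kcal/mol; the calculation gives 25.3 kcal/mol: 0.5 kcal/mol off, outside the margin.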